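The bonds to be made and broken are read from the labelled reaction `C[Si](C)(C)C/C=[C:9]1/[CH2:5][C:2](=O)[O:3]1>>C[Si](C)(C)CC=[C:9]=[CH2:5].O=[C:2]=[O:3]`. As drawn, from left to right, this step is a loss of carbon dioxide from a 4-alkylidene beta-lactone to an allene. Two bonds break, C5-C2 and O3-C9, and both belong to the four-membered ring of the reactant, whose ring atoms are C9, C5, C2 and O3. C5-C9 rises to a double bond, and C2-O3 rises to a double bond; each of these two pairs of atoms is already bonded in the reactant, and no pair of atoms that stands apart there becomes bonded. C2 is the carbonyl carbon of the lactone and carries the exocyclic oxygen; in the product it is the central carbon of carbon dioxide, with O3 as one of its two oxygens. C5 is a ring methylene with two hydrogens, and in the allene it is the terminal methylene. C9 bears O3 and C5 and is doubly bonded outside the ring to an unlabelled carbon with one hydrogen; that carbon carries a methylene group, which bears the trimethylsilyl group. In the allene, C9 is the central carbon, doubly bonded to C5 and to the unlabelled carbon. Barriers are heights above the reactant at its lowest located minimum; every barrier here is an electronic energy at B3LYP-D3(BJ)/def2-SVP; nothing was optimised in a solvent model: the gas-phase geometries are kept, and the energy in such a model is computed on them as they are. The barrier of this step is 43.4 kcal/mol in the gas phase, 41.8 kcal/mol in a conductor-like polarizable continuum model of toluene: a change of -1.6 kcal/mol. Among the steps counted for the class, 60 in all, the shifts centre on a median of -1.1 kcal/mol, with eight of ten inside -1.9 kcal/mol to -0.2 kcal/mol; this step, itself counted, lies within that span. Turning to a further step of this class, the estimate of the barrier in the conductor-like model of toluene is the value in the gas phase less 1.1 kcal/mol; that estimate has a margin of 0.9 kcal/mol, the span's greatest distance from the median; the margin takes up the spread of the shift: how near a continuum model comes to a real solvent is another matter; more than half of the median shift is margin here (0.9 kcal/mol of 1.1 kcal/mol): the direction carries to a further step, the size much less so. Carried out on this step, the rule gives 43.4 kcal/mol less 1.1 kcal/mol, that is 42.3 kcal/mol; the calculation in the conductor-like model of toluene gives 41.8 kcal/mol; the gap, 0.5 kcal/mol, lies inside the margin; had nothing been taken off, 1.6 kcal/mol would lie between the two.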